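`COC(=O)[C:5]1=[CH:2][C@H:9]2[O:10][C:6](=O)[C@@H:4]1[C:8](C)=[CH:7]2`

No new link between atoms has to be made here. Two bonds have to break, C4-C6 and C9-O10. The step as drawn is `COC(=O)[C:5]1=[CH:2][C@H:9]2[O:10][C:6](=O)[C@@H:4]1[C:8](C)=[CH:7]2>>COC(=O)[c:5]1[cH:2][cH:9][cH:7][c:8](C)[cH:4]1.O=[C:6]=[O:10]`. As drawn, from left to right, this step is a retro-Diels-Alder loss of carbon dioxide from the bicyclic adduct of a 2-pyrone and an alkyne.

I start with the reactant, `COC(=O)[C:5]1=[CH:2][C@@H:9]2[CH:7]=[C:8](C)[C@H:4]1[C:6](=O)[O:10]2`, and walk round it by label. C4 is bonded to C5, C8 and C6. C9 is bonded to C2, C7 and O10. These two atoms are the bridgeheads. One bridge between them runs through C5 and C2, and those two share a double bond. A second bridge runs through C8 and C7, which share the other ring double bond. The third bridge holds C6 and O10, with a carbonyl oxygen on C6. The ester group stands on C5. The methyl group stands on C8. So C4 lies between the two substituted ring carbons. C4 and C9 each carry a hydrogen on both sides of the arrow.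

Now the right side. The carbon ring of the reactant has six atoms, and the product `COC(=O)c1cccc(C)c1` has a ring of six atoms too. The third bridge leaves as `O=[C:6]=[O:10]`: C6 takes O10 and its carbonyl oxygen with it. O10-C6 rises to a double bond.

Before any number, one convention: energies are given in electronic energy at B3LYP-D3(BJ)/def2-SVP in the gas phase, unless something else is named, and a barrier is counted from the minimum at the reactant end of the path. And one more: the charges are IAO charges and the bond orders are of Wiberg's kind, in the IAO basis.

My eyes go to C4-C6 and C9-O10. In the calculation, at 2% of the stretch of the path in which the bonds change the electronic energy at B3LYP-D3(BJ)/def2-SVP in the gas phase is 4.5 kcal/mol above the minimum at the reactant end of the path, with C4-C6 at 1.56 Å (bond order 0.88), C9-O10 at 1.58 Å (0.81).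

Where does the transition state lie? The transition state lies at 35% of the stretch of the path in which the bonds change. How high does it stand? The calculation gives a 14.4 kcal/mol barrier in electronic energy above the minimum at the reactant end of the path at B3LYP-D3(BJ)/def2-SVP in the gas phase. Beside it I set a 19.3 kcal/mol barrier in electronic energy above the minimum at the reactant end of the path at ωB97M-V/def2-TZVP//B3LYP-D3(BJ)/def2-SVP in the gas phase.

How far have the two breaking bonds moved there? The two breaking bonds have made 38% of their change in bond order at the transition state, on average: by that measure (under 40% early, over 60% late) it is early; where it lies on the way, in per cent of the stretch, is another measure. Which of the two has moved further? At the transition state, C9-O10 is further along than C4-C6.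

Do they break together or one after the other? Along the path C4-C6 lags behind C9-O10. I place each of the two bonds on the stretch. C9-O10 is half changed at 35% of the stretch of the path in which the bonds change, and C4-C6 is half changed at 52% of that stretch.

I look again at C4-C6 and C9-O10. The computed path has it that at 52% of the stretch of the path in which the bonds change the electronic energy at B3LYP-D3(BJ)/def2-SVP in the gas phase is 9.9 kcal/mol above the minimum at the reactant end of the path, with C4-C6 at 1.88 Å (bond order 0.45), C9-O10 at 2.08 Å (0.22). The point at 52% of that stretch is not the path's end: its energy stands 61.3 kcal/mol above the minimum at the product end of the path. The step carries a -51.4 kcal/mol reaction energy in electronic energy between the minima at the two ends of the path at B3LYP-D3(BJ)/def2-SVP in the gas phase.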